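Let us put the step on the board: `Cl[c:8]1nc[cH:5][n:9][n:6]1.CCC(=O)C(C)(C)[C:2]#[CH:3]>>CCC(=O)C(C)(C)[c:2]1[cH:5]cn[c:8](Cl)[cH:3]1.[N:9]#[N:6]`. Partner A is `Cl[c:8]1nc[cH:5][n:9][n:6]1`, which bears C5, N6, C8 and N9, and partner B is `[CH:3]#[C:2]C(C)(C)C(=O)CC`, which bears C2 and C3. We start with the frontier orbitals. Partner A brings the HOMO of partner A at -7.0 eV at B3LYP-D3(BJ)/def2-SVP and the LUMO of partner A at -2.6 eV at B3LYP-D3(BJ)/def2-SVP. Partner B brings the HOMO of partner B at -6.7 eV at B3LYP-D3(BJ)/def2-SVP and the LUMO of partner B at -0.6 eV at B3LYP-D3(BJ)/def2-SVP. Pairing them across the two molecules, the gap from the HOMO of partner A to the LUMO of partner B at B3LYP-D3(BJ)/def2-SVP, 6.4 eV, is larger than the gap from the HOMO of partner B to the LUMO of partner A at B3LYP-D3(BJ)/def2-SVP, 4.1 eV. Which partner gives up electrons once the two meet? We keep that question open for the saddle point.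

Now the drawing. As drawn, from left to right, this step is a Diels-Alder reaction of a triazine or pyridazine with an alkyne in which dinitrogen leaves in the same kinetic step. From the saddle point the path followed at this level leads down to the aromatic ring and dinitrogen and passes the bicyclic adduct's geometry without stopping at a minimum.

Partner A is a six-membered ring, and C8 and C5 stand opposite each other in it. C8 carries the chlorine and C5 carries a hydrogen. In partner B, C3 carries a hydrogen, while C2 carries a carbon with two methyl groups and an ethyl ketone. Two bonds form, C8-C3 and C5-C2. Two bonds break, C8-N6 and N9-C5, and N6 and N9 leave as dinitrogen. How do these four bonds stand at the saddle point, and in what sequence do they move?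

The optimised structure has a single imaginary frequency of 514i cm-1, and there we read 2.11 Å for C8-C3 and 2.20 Å for C5-C2 and 1.39 Å for C8-N6 and 1.38 Å for N9-C5 at the transition state. How far has each bond come? A word on terms: by bond order is meant the Wiberg bond order in the IAO basis, by charge the IAO charge, at B3LYP-D3(BJ)/def2-SVP. Of the forming pair, C8-C3 has covered 27% of the way to its product bond order at the transition state, and C5-C2 has covered 24% of the way to its product bond order. Of the breaking pair, C8-N6 has covered 16% of the way to its product bond order, and N9-C5 has covered 16% of the way to its product bond order. Where does that place the saddle point? On average the four forming and breaking bonds stand at 21% of their change in bond order, and this is an early transition state.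

And the sequence? Along the path C8-C3 and C5-C2 change together. For the breaking bonds, along the path C8-C3 changes before C8-N6, and along the path N9-C5 lags behind C5-C2. The path runs in two stages through a single transition state, with no minimum between them. Which partner gave up electrons, then? At this point partner B has given up 0.09 e of charge at the transition state, and partner A has taken up 0.09 e of charge at the transition state.

Now the height of the step. The setting, unless another is named: electronic energy, ωB97M-V/def2-TZVP//B3LYP-D3(BJ)/def2-SVP, the gas phase, with a barrier measured from the complex of the two partners. The calculation places the saddle point at a barrier that comes to 28.6 kcal/mol in electronic energy above the complex of the two partners at ωB97M-V/def2-TZVP//B3LYP-D3(BJ)/def2-SVP in the gas phase. What does it cost to bend each partner into shape? The 23.8 kcal/mol of electronic energy to distort partner A, the 14.3 kcal/mol of electronic energy to distort partner B and the electronic interaction energy of -20.8 kcal/mol between them add up to the barrier of 17.3 kcal/mol in electronic energy above the separated molecules at B3LYP-D3(BJ)/def2-SVP in the gas phase. Where does the step end? The path closes with a reaction energy that comes to -99.0 kcal/mol in electronic energy between the minima at the two ends of the path at ωB97M-V/def2-TZVP//B3LYP-D3(BJ)/def2-SVP in the gas phase.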